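Here is the reaction as drawn, so start with what sits on the reacting atoms: `CC(=O)[C:2](C)=[N+:3]=[N-:5].CCS(=O)(=O)[C:6]#[N:1]>>CCS(=O)(=O)[C:6]1=[N:1][N:5]=[N:3][C@@:2]1(C)C(C)=O`. Partner A is `CC(=O)[C:2](C)=[N+:3]=[N-:5]`, which bears C2, N3 and N5, and partner B is `CCS(=O)(=O)[C:6]#[N:1]`, which bears N1 and C6. Look at C2: it carries a methyl group and an acetyl group, and it is double-bonded to N3, which is in turn bonded to the end nitrogen N5. Now C6: it carries the ethylsulfonyl group and is triple-bonded to N1.

As drawn, from left to right, this step is a 1,3-dipolar cycloaddition of a diazo compound to a cyano group.

What has to happen? Two bonds form, C2-C6 and N5-N1. The product has a ring of five atoms: C2, C6, N1, N5 and N3. In that ring C2-N3 drops to a single bond, and C6-N1 drops to a double bond. So you have questions to settle. Do the two new bonds form in one stage, or does an intermediate lie between them? Which of them has come further at the transition state? How much does each partner pay in distortion, and how high is the barrier?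

Bond orders are Wiberg bond orders in the IAO basis and charges are IAO charges, at B3LYP-D3(BJ)/def2-SVP. Take the geometry of the saddle point. The optimised structure has lengths of 1.97 Å for C2-C6 and 2.36 Å for N5-N1 at the transition state; the product end of the path has a C2-C6 distance of 1.49 Å at the product end of the path and an N5-N1 distance of 1.48 Å. How far has each bond come in terms of order? You read a bond order of 0.45 for C2-C6 at the transition state and a bond order of 0.23 for N5-N1. C2-C6 has covered 46% of the way to its product bond order, while N5-N1 has covered 23% of the way to its product bond order. And the bonds that lose order? The same structure has a bond order of 1.13 for C2-N3, a bond order of 2.47 for C6-N1 and a bond order of 2.44 for N3-N5. What about the sequence? Along the path C2-C6 changes before N5-N1, and along the path the bonds change in one stage. Where does the saddle point lie between the two ends? The transition state is early, and the two forming bonds have made 34% of their change in bond order on average at the transition state. Does the motion across the barrier single out one bond? The calculation finds a single imaginary frequency of 411i cm-1, and C2-C6 makes up 84% of the stretching of the two forming bonds in the imaginary mode.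

Which partner gives up electrons? Compare the reactant end with the transition state. On C2 you find a charge of -0.13 e on C2 at the reactant end of the path and a charge of -0.01 e on C2 at the transition state. On N1 you find a charge of -0.15 e on N1 at the reactant end of the path and a charge of -0.31 e on N1 at the transition state.

Now to energies. What follows is free energy (harmonic, 1 M) at ωB97M-V/def2-TZVP on geometries from B3LYP-D3(BJ)/def2-SVP in the gas phase, with each barrier counted from the separated molecules, wherever nothing else is named. What does it cost to bend each partner into shape? The electronic distortion energy of partner A at B3LYP-D3(BJ)/def2-SVP in the gas phase, 23.4 kcal/mol, is larger than that of partner B, 11.0 kcal/mol. The pair shows an electronic interaction energy of -30.2 kcal/mol between the two distorted partners at the transition state at B3LYP-D3(BJ)/def2-SVP in the gas phase. And the height of the step? The climb comes out as a barrier of 24.8 kcal/mol at ωB97M-V/def2-TZVP//B3LYP-D3(BJ)/def2-SVP in the gas phase, in free energy (harmonic, 1 M), above the separated molecules. Where does the step end? The step closes with a -0.8 kcal/mol reaction energy at ωB97M-V/def2-TZVP//B3LYP-D3(BJ)/def2-SVP in the gas phase, in free energy (harmonic, 1 M), between the separate, relaxed molecules of the two sides.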